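`C/[N:7]=[CH:4]\C.[H]/[N:3]=[CH:5]/N`

Notes to self on this one. N3 carries a hydrogen and sits on C5, and C5 carries an amino group and a hydrogen. N7 carries a methyl group and sits on C4, and C4 carries a methyl group and a hydrogen. Neither partner has a formal charge. The reaction as drawn is `C/[N:7]=[CH:4]\C.[H]/[N:3]=[CH:5]/N>>C[N:7]1[C@H:4](C)[NH:3][C@@H:5]1N`. Two bonds form, C4-N3 and N7-C5. C4-N7 drops to a single bond, and C5-N3 drops to a single bond. The product has a four-membered ring of N7, C4, N3 and C5. In that ring N3 still has its hydrogen, N7 has its methyl group, C4 has its methyl group and C5 has its amino group.

From these structures one would expect N3 to be the most nucleophilic site, with its lone pair enriched by the amino group on C5. The forecaster reasoned that C4 is the most electrophilic site, with a methyl group and no donor on it. The forecaster argued that the amino group blunts C5 as an electrophile. C4-N3 would then change before N7-C5. The path should run in two stages under one transition state, with N7-C5 closing on the descent. The forecaster judged that the barrier would come from charge separation with no solvent to stabilise it and from a four-membered ring as the destination. The forecaster pictured the transition state as central in overall progress.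

Now the path. Energies are given in electronic energy at B3LYP-D3(BJ)/def2-SVP in the gas phase, unless something else is named, and a barrier is counted from the complex of the two partners. Bond orders are Wiberg bond orders in the IAO basis and charges are IAO charges. With an eye on C4-N3 and N7-C5, at 4% of the stretch of the path in which the bonds change the electronic energy at B3LYP-D3(BJ)/def2-SVP in the gas phase is 32.1 kcal/mol above the complex of the two partners, with C4-N3 at 2.22 Å (bond order 0.06), N7-C5 at 2.30 Å (0.05).

Where does the transition state lie? The transition state lies at 38% of the stretch of the path in which the bonds change. The blind forecast that the transition state would be central does not hold: judged by how far the bond changes have come, the transition state is early. The saddle point carries a barrier in electronic energy above the complex of the two partners at B3LYP-D3(BJ)/def2-SVP in the gas phase that comes to 54.8 kcal/mol, next to a barrier in electronic energy above the complex of the two partners at ωB97M-V/def2-TZVP//B3LYP-D3(BJ)/def2-SVP in the gas phase that comes to 55.8 kcal/mol. On the height of the climb, the blind forecast of 35.0 kcal/mol for the barrier in electronic energy above the complex of the two partners at B3LYP-D3(BJ)/def2-SVP in the gas phase lies 19.8 kcal/mol under the calculated value.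

Where along the stretch is each new bond half changed? C4-N3 is half changed at 41% of the stretch of the path in which the bonds change, and N7-C5 is half changed at 47% of that stretch. As to the sequence, the blind forecast that C4-N3 would change before N7-C5 along the path has the numbers leaning in its favour: they put C4-N3 ahead, though not by enough on every measure for a firm call. The forecast that the path would run in two stages does not hold: along the path the bonds change in one stage.

Back to C4-N3 and N7-C5 on the descent, at 77% of the stretch of the path in which the bonds change the electronic energy at B3LYP-D3(BJ)/def2-SVP in the gas phase is 28.2 kcal/mol above the complex of the two partners, with C4-N3 at 1.65 Å (bond order 0.88), N7-C5 at 1.81 Å (0.73). The point at 77% of that stretch is not the path's end: its energy stands 22.4 kcal/mol above the minimum at the product end of the path. The calculation gives a 5.8 kcal/mol reaction energy in electronic energy between the minima at the two ends of the path at B3LYP-D3(BJ)/def2-SVP in the gas phase.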